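Note to self, reacting ends first, as drawn in `COC(=O)[N-:7]/[N+:8](C)=[N:9]/C.C[Se][CH:5]=[CH2:2]>>COC(=O)[N:7]1[N:8](C)[N:9](C)[C@@H:5]([Se]C)[CH2:2]1`: a methoxycarbonyl group sits on N7, a methyl group on N9, a methylseleno group on C5, and C2 is a bare methylene end.

As drawn, from left to right, this step is a 1,3-dipolar cycloaddition of an azimine to an alkene.

On the left are two separate molecules. The dipole is `C/[N:9]=[N+:8](\C)[N-:7]C(=O)OC`, an open chain of three nitrogens, with the formal negative charge on N7 and the formal positive charge on N8, the middle atom, which carries a methyl group of its own. N9-N8 is drawn double, and N7 is joined to N8 by a single line. The alkene partner is `[CH2:2]=[CH:5][Se]C`, with C5-C2 drawn double.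

On the right stands one molecule, `COC(=O)N1C[C@H]([Se]C)N(C)N1C`. It has a five-membered ring made of three nitrogens and two carbons, and it carries no formal charges.

Two bonds form: N9-C5 joins the methylated end of the dipole to the carbon bearing selenium, and N7-C2 joins the acylated end to the methylene carbon. No bond breaks outright. N9-N8 drops to a single bond, and C5-C2 drops to a single bond. C5 is drawn as a stereocentre on the product side, with one configuration given.

The class is one in which two molecules become one; a single level serves throughout, B3LYP-D3(BJ)/def2-SVP in the gas phase, for geometries and harmonic frequencies too; both reaction energies are taken between the separate, relaxed molecules of the two sides, the reactant side's energy being taken off the product side's; 298.15 K, every species an ideal gas at 1 atm. This step's reaction energy: -46.5 kcal/mol in electronic energy, -29.3 kcal/mol in free energy; the correction is +17.2 kcal/mol. By itself the entropy term is +13.8 kcal/mol: of two molecules' translation and rotation only one molecule's is left in the product; beside the entropy term stands +3.4 kcal/mol of zero-point energy and thermal enthalpy. Across all classes, over 22,021 computed steps in which two molecules become one (none larger than 28 non-hydrogen atoms), the corrections have their median at +18.1 kcal/mol; +16.1 kcal/mol to +19.7 kcal/mol holds four in five; a step of an unknown class can go by this: add 18.1 kcal/mol to its electronic reaction energy, give or take 2.0 kcal/mol. That margin comes from the classes counted, most of them cycloadditions, and does not hold for every class: many steps that join two molecules add only about 15 kcal/mol. Counting this class alone, 232 steps give a median correction of +19.0 kcal/mol, four in five between +17.4 kcal/mol and +19.8 kcal/mol; the step told here stands under that range. On a further step of the class the estimate of the reaction energy in free energy is its electronic reaction energy plus 19.0 kcal/mol, give or take 1.6 kcal/mol (how far that range reaches from its median); what the margin covers is the correction's spread, not the error of a reaction energy. Worked on this step, the rule by the count of molecules gives -28.4 kcal/mol; computed: -29.3 kcal/mol; 0.9 kcal/mol apart, inside the count's margin of 2.0 kcal/mol. The class's rule yields -46.5 kcal/mol plus 19.0 kcal/mol, that is -27.5 kcal/mol, and leaves 1.8 kcal/mol to the computed -29.3 kcal/mol: outside the class's margin of 1.6 kcal/mol; here the coarser rule comes nearer.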